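Which bonds have to be made and broken in `CC(C)[C:7]1([N+:6](C)(C)[O-:3])CC[CH2:8]1>>CC(C)[C:7]1=[CH:8]CC1.C[N:6](C)[OH:3]`, and what are the molecules on its two sides?

As drawn, from left to right, this step is a Cope elimination.

H8-O3 has to be made, while H8-C8 and C7-N6 have to be broken, and C8-C7 rises to a double bond. The left side holds a single molecule, an amine oxide built on a four-membered carbon ring. C7 is the ring carbon bearing N6 and an isopropyl group, and C8 is the neighbouring ring methylene carbon, with H8 as one of its two hydrogens. N6 also carries two methyl groups and a formal positive charge, and O3, bonded to N6, carries a formal negative charge. H8 passes from C8 to O3. The right side holds two molecules. One is an isopropylcyclobutene, an alkene with C8 as its carbon bearing one hydrogen and C7 as its carbon bearing the isopropyl group. The other is dimethylhydroxylamine, in which N6 and O3 are formally neutral.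

By reaction energy is meant the difference between the separate, relaxed molecules of the two sides; both levels are run on one set of geometries, from B3LYP-D3(BJ)/def2-SVP; electronic energies in the gas phase are used throughout. This step's reaction energy reads -6.1 kcal/mol at B3LYP/def2-SVP and 5.5 kcal/mol at B3LYP-D3(BJ)/def2-SVP, a shift of +11.6 kcal/mol; so the reaction energy changes sign with the level. In this class, with 81 steps counted, the shift has its median at +8.3 kcal/mol; +6.8 kcal/mol to +10.5 kcal/mol holds eight of ten; this step, not one of those counted, lies over that span. For a further step in this class, add 8.3 kcal/mol to the value at B3LYP/def2-SVP, and the result estimates that step's reaction energy at B3LYP-D3(BJ)/def2-SVP, with a margin of 2.2 kcal/mol, as far as that span reaches from the median; that margin is on the change of level alone. Applied to this step, the rule turns -6.1 kcal/mol into 2.2 kcal/mol (plus 8.3 kcal/mol); the calculation at B3LYP-D3(BJ)/def2-SVP has 5.5 kcal/mol; the two values lie 3.3 kcal/mol apart, outside the margin; if the 8.3 kcal/mol is left out, the gap comes to 11.6 kcal/mol.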